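One structure, `CC(C)O[C:7]1=[CH:8][C:6](=O)[C@@H:2]1C`, stands at the head of two paths. Its four-membered ring runs through C2, C6, C8 and C7. C6 carries the carbonyl oxygen, C7 carries the isopropoxy group, C8 carries a hydrogen, and C2 carries a methyl group and a hydrogen. C7 and C8 share the double bond of the ring.

The reaction as drawn for the E-alkene path is `CC(C)O[C:7]1=[CH:8][C:6](=O)[C@@H:2]1C>>CC(C)O/[C:7]([CH:8]=[C:6]=O)=[CH:2]/C`. C6-C2 breaks and the ring is lost. Around that break the drawn bonds shift: C7-C2 rises to a double bond, C8-C7 drops to a single bond, and C6-C8 gains double-bond character. C6 ends up doubly bound to both C8 and its oxygen, while C2, a stereocentre in the ring, becomes an alkene carbon that keeps its methyl group and its hydrogen. The isopropoxy group stays on C7 throughout.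

The Z-alkene path is drawn with the same bond changes, and the two paths go by the name of the alkene that appears. On the E-alkene path the product is `C/[CH:2]=[C:7](\[CH:8]=[C:6]=O)OC(C)C`, with the methyl group on C2 and the isopropoxy oxygen on C7 on opposite sides of the new double bond. On the Z-alkene path the product is `C/C=C(/C=C=O)OC(C)C`, with these two groups on the same side of it.

Three questions stay open. How high does each transition state lie above the reactant? How far along its path does each transition state stand? And do the two atoms of the breaking bond carry different charges on the two paths?

Each path is one step from the ring to its alkene, with one transition state to pass. The setting, unless another is named: electronic energy, ωB97M-V/def2-TZVP//B3LYP-D3(BJ)/def2-SVP, the gas phase; a barrier is measured from the reactant at its lowest located minimum.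

The barriers come from those two transition states. Set side by side, going from the E-alkene path to the Z-alkene path lowers the barrier in electronic energy above the reactant at its lowest located minimum at ωB97M-V/def2-TZVP//B3LYP-D3(BJ)/def2-SVP in the gas phase by 3.3 kcal/mol, from 30.4 kcal/mol to 27.1 kcal/mol. The Z-alkene path is favoured over the E-alkene path, of the paths computed.

What sets the two transition states apart? The place of each structure along its own path comes next, and then the atoms of the breaking bond. Bond orders are Wiberg bond orders in the IAO basis and charges are IAO charges, at B3LYP-D3(BJ)/def2-SVP. The E-alkene transition state is late, while the Z-alkene transition state is central.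

At the breaking bond, C6 and C2 are the atoms to compare. The two paths are about the same in the charge on C6 and the charge on C2, all at the transition state.

What of the far ends of the two paths, the alkenes themselves? The reaction energy in electronic energy between the reactant and the product, each at its lowest located minimum at ωB97M-V/def2-TZVP//B3LYP-D3(BJ)/def2-SVP in the gas phase on the E-alkene path, 6.2 kcal/mol, and that on the Z-alkene path, 7.1 kcal/mol, are about the same.

Last, the two barriers are set side by side once more, at the level of the geometries. The barrier in electronic energy above the reactant at its lowest located minimum at B3LYP-D3(BJ)/def2-SVP in the gas phase on the E-alkene path, 27.0 kcal/mol, is higher than that on the Z-alkene path, 23.4 kcal/mol.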